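How high is the barrier of this step, and what does that number count?

The structures as drawn are `[CH2:6]=[N+:7]=[N-:1].Fc1cc(F)cc(C[C:3]#[CH:2])c1>>Fc1cc(F)cc(C[C:3]2=[CH:2][N:1]=[N:7][CH2:6]2)c1`. C6 is the carbon end of the diazo group and bears two hydrogens, N7 is its central nitrogen, and N1 is its terminal nitrogen. C2 is the terminal alkyne carbon and bears one hydrogen. C3 is the internal alkyne carbon, and a methylene group joins it to a benzene ring. The two fluorine atoms stand on that ring, each meta to the methylene group. Two bonds form, C6-C3 and N1-C2, and the product holds a ring of five atoms: C3, C2, N1, N7 and C6. As drawn, from left to right, this step is a 1,3-dipolar cycloaddition of a diazo compound to an alkyne.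

The forecaster reasoned that the alkyne was unactivated. It reasoned that the saturated methylene carbon would insulate the ring from the triple bond, so the fluorines should have little effect on barrier or reaction energy. The forecaster expected a barrier somewhat above that of an electron-poor alkyne. The forecaster argued that turning weak pi bonds into strong sigma bonds would make the step strongly exothermic. It reasoned that the release should exceed that of an alkene partner, since alkyne pi bonds would be given up more readily and the product would keep conjugation.

What follows is electronic energy at ωB97M-V/def2-TZVP on geometries from B3LYP-D3(BJ)/def2-SVP in the gas phase, with each barrier counted from the separated molecules, wherever nothing else is named. The calculation places the saddle point at a barrier of 16.7 kcal/mol above the separated molecules, in electronic energy at ωB97M-V/def2-TZVP//B3LYP-D3(BJ)/def2-SVP in the gas phase. The blind forecast of 18.0 kcal/mol for the barrier in electronic energy above the separated molecules at ωB97M-V/def2-TZVP//B3LYP-D3(BJ)/def2-SVP in the gas phase came out 1.3 kcal/mol too high, which counts as a hit.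

Zero-point energy brings the figure to a barrier of 18.3 kcal/mol above the separated molecules, in electronic energy with zero-point energy at ωB97M-V/def2-TZVP//B3LYP-D3(BJ)/def2-SVP in the gas phase. Enthalpy gives a barrier of 17.5 kcal/mol above the separated molecules, in enthalpy at ωB97M-V/def2-TZVP//B3LYP-D3(BJ)/def2-SVP in the gas phase. Free energy then stands at a barrier of 29.5 kcal/mol above the separated molecules, in free energy (harmonic, 1 atm) at ωB97M-V/def2-TZVP//B3LYP-D3(BJ)/def2-SVP in the gas phase. A different treatment of the low modes yields a barrier of 30.3 kcal/mol above the separated molecules, in free energy (low modes after Grimme, 1 atm) at ωB97M-V/def2-TZVP//B3LYP-D3(BJ)/def2-SVP in the gas phase.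

The standard state of a free energy for dissolved species is the reference condition of a set concentration for each species. With that reference, the harmonic treatment comes to a barrier of 27.6 kcal/mol above the separated molecules, in free energy (harmonic, 1 M) at ωB97M-V/def2-TZVP//B3LYP-D3(BJ)/def2-SVP in the gas phase. The low-mode treatment comes to a barrier of 28.4 kcal/mol above the separated molecules, in free energy (low modes after Grimme, 1 M) at ωB97M-V/def2-TZVP//B3LYP-D3(BJ)/def2-SVP in the gas phase.

All of these start from the separated molecules. The complex of the two partners is a second starting point. The computed climb is a barrier of 20.4 kcal/mol above the complex of the two partners, in electronic energy at ωB97M-V/def2-TZVP//B3LYP-D3(BJ)/def2-SVP in the gas phase. The same start in free energy gives a barrier of 23.3 kcal/mol above the complex of the two partners, in free energy (low modes after Grimme, 1 M) at ωB97M-V/def2-TZVP//B3LYP-D3(BJ)/def2-SVP in the gas phase.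

Where the step leads comes last. The path has a -52.8 kcal/mol reaction energy between the minima at the two ends of the path, in electronic energy at ωB97M-V/def2-TZVP//B3LYP-D3(BJ)/def2-SVP in the gas phase. The separated sides have a -56.4 kcal/mol reaction energy between the separate, relaxed molecules of the two sides, in electronic energy at ωB97M-V/def2-TZVP//B3LYP-D3(BJ)/def2-SVP in the gas phase. The blind forecast of -46.0 kcal/mol for the reaction energy in electronic energy between the separate, relaxed molecules of the two sides at ωB97M-V/def2-TZVP//B3LYP-D3(BJ)/def2-SVP in the gas phase came out 10.4 kcal/mol too high.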